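Start with the bonds that have to be made in `C=C[N:5]=[N+:6]=[N-:1].C[C:7]#[C:2]c1ccoc1>>C=C[n:5]1[n:6][n:1][c:2](-c2ccoc2)[c:7]1C`: N5-C7 and N1-C2 are the two that form, and two molecules become one. No bond has to break. Take the partners one at a time. In `C=C[N:5]=[N+:6]=[N-:1]` the chain of three nitrogens runs N5, N6, N1, with a vinyl group on N5, a formal plus charge on N6 and a formal minus charge on N1. In `C[C:7]#[C:2]c1ccoc1` the carbons C7 and C2 are joined by a triple bond; C7 carries a methyl group and C2 carries a furan ring, attached through one of its ring carbons.

Now read the new bonds against those groups. N5-C7 joins the nitrogen with the vinyl group to the carbon with the methyl group. N1-C2 joins the terminal nitrogen to the carbon with the furan ring. N5-N6 and N6-N1 are drawn double in the azide, C7-C2 is drawn triple in the alkyne, and each of these stays in place as a link of the new ring. In `C=C[n:5]1[n:6][n:1][c:2](-c2ccoc2)[c:7]1C` you find the vinyl group still on N5, the methyl group on C7 and the furan ring on C2. The product holds a ring of five atoms, three nitrogens and two carbons.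

As drawn, from left to right, this step is a 1,3-dipolar cycloaddition of an azide to an alkyne.

What the drawing leaves open for you is the energy along the path and the place of the transition state. What follows is electronic energy at B3LYP-D3(BJ)/def2-SVP in the gas phase, with each barrier counted from the complex of the two partners, wherever nothing else is named. Bond orders are Wiberg bond orders in the IAO basis.

Watch N5-C7 and N1-C2 as you go along the path: 24% of the way along the stretch of the path in which the bonds change, the electronic energy at B3LYP-D3(BJ)/def2-SVP in the gas phase lies 20.8 kcal/mol above the complex of the two partners; N5-C7 measures 2.30 Å (bond order 0.19), N1-C2 measures 2.25 Å (0.23).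

Where does the transition state lie? The transition state comes at 30% of the stretch of the path in which the bonds change. How high is it? The calculation gives a barrier that comes to 21.1 kcal/mol above the complex of the two partners, in electronic energy at B3LYP-D3(BJ)/def2-SVP in the gas phase. Computed right beside it is a barrier that comes to 25.8 kcal/mol above the complex of the two partners, in electronic energy at ωB97M-V/def2-TZVP//B3LYP-D3(BJ)/def2-SVP in the gas phase. And is this transition state early or late? Early or late is judged here by the bond orders: on average the two forming bonds have come 21% of their way at the transition state (early under 40%, late over 60%), which makes it early; the place on the way, in per cent of the stretch, is a second measure. The path runs in one stage.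

Then take N5-C7 and N1-C2 once again, on the other side of the saddle point: 75% of the way along the stretch of the path in which the bonds change, the electronic energy at B3LYP-D3(BJ)/def2-SVP in the gas phase lies 11.7 kcal/mol below the complex of the two partners; N5-C7 measures 1.79 Å (bond order 0.83), N1-C2 measures 1.58 Å (0.98).

From the point at 75% of that stretch the energy has 51.4 kcal/mol yet to fall to the minimum at the product end of the path. The path as a whole has a reaction energy of -63.1 kcal/mol between the minima at the two ends of the path, in electronic energy at B3LYP-D3(BJ)/def2-SVP in the gas phase.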